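`[CH:8]#[N+:7][S-:3].C1C[C:9](=[O:1])CCO1`

Two new bonds have to be made, C8-O1 and S3-C9, in this reaction: `[CH:8]#[N+:7][S-:3].C1C[C:9](=[O:1])CCO1>>C1C[C:9]2(CCO1)[S:3][N:7]=[CH:8][O:1]2`. As drawn, from left to right, this step is a 1,3-dipolar cycloaddition of a nitrile sulfide to a carbonyl group.

Take the left-hand partner to begin with. In `[CH:8]#[N+:7][S-:3]` the atoms form a three-atom chain: C8 carries the one hydrogen and is triple-bonded to N7, N7 has the formal positive charge, and S3 at the other end has the formal negative charge. The other partner, `[O:1]=[C:9]1CCOCC1`, is a six-membered ring with one ring oxygen and a ketone group across the ring from it. In that ketone group, C9 is the carbonyl carbon and O1 its oxygen.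

The ends of the chain, C8 and S3, each get a new neighbour from the carbonyl group: C8 bonds to O1 and S3 bonds to C9. As drawn on the right, O1-C9 drops to a single bond, and C8-N7 goes from triple to double. The drawn product, `C1=NSC2(CCOCC2)O1`, has a new five-membered ring that shares one carbon with the original six-membered ring.

What I want from the calculation is the height of the climb and the place of its top on the path. Before any numbers, the terms: unless something else is named, an energy here is an electronic energy at B3LYP-D3(BJ)/def2-SVP in the gas phase and a barrier is counted from the complex of the two partners. Charges are IAO charges and bond orders are Wiberg bond orders in the IAO basis.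

The two pairs of atoms to watch are C8 with O1 and S3 with C9. In the calculation, 25% of the way along the stretch of the path in which the bonds change, the electronic energy at B3LYP-D3(BJ)/def2-SVP in the gas phase lies 11.9 kcal/mol above the complex of the two partners; C8-O1 measures 2.16 Å (bond order 0.14), S3-C9 measures 2.78 Å (0.17).

Where does the transition state lie? The transition state comes at 40% of the stretch of the path in which the bonds change. How far have the two forming bonds come at that point? Early or late is judged here by the bond orders: on average the two forming bonds have come 31% of their way at the transition state (early under 40%, late over 60%), which makes it early; the place on the way, in per cent of the stretch, is a second measure. How high is the climb to it? The calculation gives a 14.0 kcal/mol barrier at B3LYP-D3(BJ)/def2-SVP in the gas phase, in electronic energy, above the complex of the two partners. Beside it stands a 15.0 kcal/mol barrier at ωB97M-V/def2-TZVP//B3LYP-D3(BJ)/def2-SVP in the gas phase, in electronic energy, above the complex of the two partners. The path runs in one stage.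

Back to the same pairs of atoms, C8 with O1 and S3 with C9. Along the path, 96% of the way along the stretch of the path in which the bonds change, the electronic energy at B3LYP-D3(BJ)/def2-SVP in the gas phase lies 17.8 kcal/mol below the complex of the two partners; C8-O1 measures 1.37 Å (bond order 1.04), S3-C9 measures 2.13 Å (0.83). The point at 96% of that stretch is not the path's end: its energy stands 9.5 kcal/mol above the minimum at the product end of the path. The step comes out at a -27.3 kcal/mol reaction energy at B3LYP-D3(BJ)/def2-SVP in the gas phase, in electronic energy, between the minima at the two ends of the path. With the geometries unchanged, a better level, ωB97M-V/def2-TZVP, gives this step a reaction energy of -35.2 kcal/mol.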